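`[CH2:4]=[N+:6]=[N-:1].CC(C)(C)[C:7]1=[CH:2]CCC1`

Start with the alkene. C7 carries a tert-butyl group, C2 carries one hydrogen, and both are members of a five-membered carbon ring, joined by the double bond. The other partner is small: C4 is a methylene end with two hydrogens, bonded to the central nitrogen N6, and N1 is the terminal nitrogen. The step as drawn is `[CH2:4]=[N+:6]=[N-:1].CC(C)(C)[C:7]1=[CH:2]CCC1>>CC(C)(C)[C@:7]12CCC[C@H:2]1[CH2:4][N:6]=[N:1]2`.

The step drawn here, read from left to right, is a 1,3-dipolar cycloaddition of a diazo compound to an alkene.

Two bonds form: C4-C2 and N1-C7. The methylene end therefore goes to the ring carbon with the hydrogen, and the terminal nitrogen goes to the ring carbon with the tert-butyl group. C2-C7 drops to a single bond, and C4-N6 drops to a single bond. At the saddle point the reacting atoms form a ring of five atoms. The saddle point and the minima on both sides were optimised at B3LYP-D3(BJ)/def2-SVP, and every other level named here is a single point on those structures.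

A chemist planning this addition wants a barrier to quote, and that number comes with a level attached. How high is the barrier at the level of the geometry? What does it come to at each of the other levels? How far does each of those stand from the first?

Unless something else is named, an energy here is an electronic energy at B3LYP-D3(BJ)/def2-SVP in the gas phase and a barrier is counted from the separated molecules. For this step the calculation arrives at a barrier of 13.4 kcal/mol at B3LYP-D3(BJ)/def2-SVP in the gas phase, in electronic energy, above the separated molecules. The first single point brings a barrier of 21.2 kcal/mol at B3LYP/6-31G(d)//B3LYP-D3(BJ)/def2-SVP in the gas phase, in electronic energy, above the separated molecules. The second gives a barrier of 12.0 kcal/mol at B3LYP-D3(BJ)/6-31G(d)//B3LYP-D3(BJ)/def2-SVP in the gas phase, in electronic energy, above the separated molecules. A third single point yields a barrier of 16.8 kcal/mol at ωB97X-D/def2-SVP//B3LYP-D3(BJ)/def2-SVP in the gas phase, in electronic energy, above the separated molecules. The series closes with a barrier of 19.8 kcal/mol at ωB97X-D/def2-TZVP//B3LYP-D3(BJ)/def2-SVP in the gas phase, in electronic energy, above the separated molecules.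

Now the whole step, from the starting materials to the bicyclic product. The calculation puts it at a reaction energy of -36.3 kcal/mol at B3LYP-D3(BJ)/def2-SVP in the gas phase, in electronic energy, between the separate, relaxed molecules of the two sides. In the same order of levels comes a reaction energy of -30.7 kcal/mol at B3LYP/6-31G(d)//B3LYP-D3(BJ)/def2-SVP in the gas phase, in electronic energy, between the separate, relaxed molecules of the two sides. Beside that stands a reaction energy of -39.9 kcal/mol at B3LYP-D3(BJ)/6-31G(d)//B3LYP-D3(BJ)/def2-SVP in the gas phase, in electronic energy, between the separate, relaxed molecules of the two sides. The remaining two entries are a reaction energy of -43.5 kcal/mol at ωB97X-D/def2-SVP//B3LYP-D3(BJ)/def2-SVP in the gas phase, in electronic energy, between the separate, relaxed molecules of the two sides and a reaction energy of -38.8 kcal/mol at ωB97X-D/def2-TZVP//B3LYP-D3(BJ)/def2-SVP in the gas phase, in electronic energy, between the separate, relaxed molecules of the two sides.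

Back to the barrier, with each level now set against the level of the geometry and taken in the same order. From B3LYP-D3(BJ)/def2-SVP to B3LYP/6-31G(d)//B3LYP-D3(BJ)/def2-SVP the barrier, counted from the separated molecules, rises by 7.8 kcal/mol; both barriers are in electronic energy in the gas phase. Next, from B3LYP-D3(BJ)/def2-SVP to B3LYP-D3(BJ)/6-31G(d)//B3LYP-D3(BJ)/def2-SVP the barrier, counted from the separated molecules, falls by 1.4 kcal/mol; both barriers are in electronic energy in the gas phase. Then, from B3LYP-D3(BJ)/def2-SVP to ωB97X-D/def2-SVP//B3LYP-D3(BJ)/def2-SVP the barrier, counted from the separated molecules, rises by 3.4 kcal/mol; both barriers are in electronic energy in the gas phase. Last, from B3LYP-D3(BJ)/def2-SVP to ωB97X-D/def2-TZVP//B3LYP-D3(BJ)/def2-SVP the barrier, counted from the separated molecules, rises by 6.4 kcal/mol; both barriers are in electronic energy in the gas phase.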